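Question: which bonds have to be made and broken between the named atoms in `C[S:7]c1ccccc1Cl.C1CC1[C:1](=[O:8])[O:5][OH:4]>>C[S@:7](c1ccccc1Cl)=[O:4].C1CC1[C:1]([OH:8])=[O:5]`, and how high is the barrier of this step?

As drawn, from left to right, this step is an oxidation of a sulfide or thiophene at sulfur by a peracid.

S7-O4 and H4-O8 have to be made; O4-H4 and O4-O5 have to be broken. Beside these four, O5-C1 rises to a double bond and C1-O8 drops to a single bond. Sulfur S7 in the sulfide `C[S:7]c1ccccc1Cl` carries two single bonds, one to a methyl group and one to a benzene ring, and that ring bears a chlorine on the carbon next to the one bonded to S7. No oxygen stands on S7 in this molecule. The peracid `C1CC1[C:1](=[O:8])[O:5][OH:4]` has C1 at its centre: C1 is bonded to a carbon of a three-membered ring, holds O8 by a double bond and holds O5 by a single bond. O5 is linked to O4 by the peroxide bond, and O4 carries H4 at the end of the chain. O8 carries no hydrogen. O4 and H4 start bonded to each other and part in this step: O4 goes to S7, H4 goes to O8. In the sulfoxide `C[S@:7](c1ccccc1Cl)=[O:4]`, S7 bears O4 beside its methyl group and its chlorinated ring, and it is drawn with a defined configuration. In the carboxylic acid `C1CC1[C:1]([OH:8])=[O:5]`, C1 holds O5 by a double bond and O8 as a hydroxyl oxygen bearing the former H4.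

Counted from the separated molecules: electronic energies, gas phase, geometries from B3LYP-D3(BJ)/def2-SVP throughout. This step's barrier reads 4.5 kcal/mol at B3LYP-D3(BJ)/def2-SVP and 5.4 kcal/mol at B3LYP-D3(BJ)/def2-TZVP, a move by +0.9 kcal/mol. Over 56 steps of the class, computed alike, that change has a median of +0.6 kcal/mol; its middle eight tenths run from -0.8 kcal/mol to +2.1 kcal/mol: this step lies inside that span. A next step of this class computed alike: its barrier at B3LYP-D3(BJ)/def2-SVP plus the class's median, give or take 1.5 kcal/mol, is what to expect at B3LYP-D3(BJ)/def2-TZVP: it held in eight of ten or more of these steps. This step's own sum, 5.1 kcal/mol, misses its barrier at B3LYP-D3(BJ)/def2-TZVP by 0.3 kcal/mol: within the allowance.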